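`C[Si](C)(C)[N:5]=[N+:7]=[N-:9].N#C[C:1](C#N)=[CH2:8]>>C[Si](C)(C)[N:5]1[N:7]=[N:9][CH2:8][C:1]1(C#N)C#N`

`Fc1ccc([N:5]=[N+:7]=[N-:9])cc1.N#C[C:1](C#N)=[CH2:8]>>N#C[C:1]1(C#N)[N:5](c2ccc(F)cc2)[N:7]=[N:9][CH2:8]1`

Each of the two reactions drawn here, read from left to right, is a 1,3-dipolar cycloaddition of an azide to an alkene.

One change separates the two drawings: the group on N5. The trimethylsilyl member has silicon bonded to N5, with three methyl groups on that silicon. The 4-fluorophenyl member has a benzene ring bonded to N5 through one ring carbon, with fluorine on the ring carbon opposite it. N5 is itself a reacting atom, so the changed group sits directly on an atom that gains a bond. Keep the atoms straight: each azide is a chain of three nitrogens, where N5 carries the group, N7 in the middle has the formal plus charge, and N9 at the other end has the formal minus charge. The partner in both members is one alkene: C1 carries two cyano groups and is double-bonded to C8, a methylene end. Two bonds form, N5-C1 and N9-C8, joining the two ends of the azide chain to the two alkene carbons. C1-C8 drops to a single bond, and N5-N7 drops to a single bond. No bond is drawn as breaking. Each product, with its N5 group in place, is a ring of five atoms, N5, N7, N9, C8 and C1, with a double bond between N7 and N9. Both cyano groups stay on C1, and C8 is now a ring methylene.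

Electronic energy and the gas phase apply to every barrier here; a barrier means, for both members, the height above the separated molecules; two barriers that lie 1.0 kcal/mol or less apart count as too close to call; no structure is optimised anew for either level: the geometries are those of B3LYP-D3(BJ)/def2-SVP.

At B3LYP/def2-SVP the barrier is 19.7 kcal/mol for the trimethylsilyl member and 18.6 kcal/mol for the 4-fluorophenyl member; the gap is 1.1 kcal/mol, and the lower barrier is the 4-fluorophenyl member's.

For the trimethylsilyl member the barrier at B3LYP-D3(BJ)/def2-SVP is 10.4 kcal/mol, for the 4-fluorophenyl member it is 10.2 kcal/mol; with 0.2 kcal/mol between the two, the barriers are too close to call.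

Set against B3LYP/def2-SVP, B3LYP-D3(BJ)/def2-SVP moves the trimethylsilyl member's barrier by -9.3 kcal/mol and the 4-fluorophenyl member's by -8.4 kcal/mol; the gap between the two, counted as the 4-fluorophenyl member's barrier less the trimethylsilyl member's, changes from -1.1 kcal/mol to -0.2 kcal/mol, by 0.9 kcal/mol.

For the 490 pairs counted in this class, which 505 reactions make up, 7.5 kcal/mol is the median size of a barrier's move and 0.6 kcal/mol that of a gap's; eight of ten gaps move by 1.3 kcal/mol or less; of the 267 pairs whose gap is called at B3LYP/def2-SVP, the order at B3LYP-D3(BJ)/def2-SVP is the same in 218, the reverse in 1 and too close to call in 48; this pair is among those counted.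

Turning to a further pair of the class, the gap at B3LYP-D3(BJ)/def2-SVP is estimated as the gap at B3LYP/def2-SVP, plus or minus 1.3 kcal/mol in eight cases of ten; a single barrier is another matter: its median move, 7.5 kcal/mol, is at least twice the gap's, 0.6 kcal/mol; these numbers are on the change of level alone, not on how true either level is.

Here the gap moves by 0.9 kcal/mol, which is within the allowance of 1.3 kcal/mol; the order of the two is called at B3LYP/def2-SVP and too close to call at B3LYP-D3(BJ)/def2-SVP.

How often such an estimate holds was counted on some computed cases of the class; for further cases it may hold less often.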